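What's drawn, with the groups at the reacting atoms to be read straight off it: `C[C:7](=O)[O:4]/[C:9](C)=[C:8](/Br)[C:3](C(F)(F)F)=[O:2]>>C[C:7](=O)[O:2]/[C:3](C(F)(F)F)=[C:8](/Br)[C:9](C)=[O:4]`. As drawn, from left to right, this step is a 1,5-shift of an acyl group between the two oxygens of an enol ester of a 1,3-dicarbonyl compound. Now the reactant atom by atom, for my own later use. C7 is the carbonyl carbon of an acetyl group: it carries a methyl group and its own doubly bonded oxygen, and it hangs on the rest of the molecule through O4. O4 is bonded to C9, and C9 carries a methyl group and is double-bonded to C8. C8 carries the bromine and links C9 to C3. C3 is a ketone carbon: it bears the trifluoromethyl group and is double-bonded to O2. Written out, the chain runs O4, C9, C8, C3, O2: five atoms with an oxygen at each end. The O4 end has a methyl group on its carbon, the O2 end a trifluoromethyl group. Neither molecule has a ring as drawn. Now the bonds. O4-C7 breaks and O2-C7 forms, while C7 keeps its methyl group and its carbonyl oxygen. Along the chain, C9-O4 rises to a double bond, C3-C8 rises to a double bond, O2-C3 drops to a single bond and C8-C9 drops to a single bond. In the product, `C[C:7](=O)[O:2]/[C:3](=[C:8](/Br)[C:9](C)=[O:4])C(F)(F)F`, the acetyl group is on O2, and C3 now bears that oxygen, the trifluoromethyl group and a double bond to C8. C9 is now the ketone carbon, with its methyl group and O4 as carbonyl oxygen, and C8 still bears the bromine. Gas phase, electronic energies, barriers from the reactant at its lowest located minimum; the geometries come from B3LYP-D3(BJ)/def2-SVP. Between B3LYP-D3(BJ)/def2-SVP and B3LYP-D3(BJ)/def2-TZVP this step's barrier moves by -0.8 kcal/mol: from 13.4 kcal/mol to 12.6 kcal/mol. The 160 steps of its class computed alike show -0.1 kcal/mol in the median for that change, eight of ten between -0.5 kcal/mol and +0.7 kcal/mol: this step lies under the lower end of that span. The class's median move, -0.1 kcal/mol, is small: what counts on a next step of this class computed alike is the allowance: the barrier at B3LYP-D3(BJ)/def2-SVP with the median added came within 0.8 kcal/mol of the barrier at B3LYP-D3(BJ)/def2-TZVP in eight of ten or more of these steps. For this step too the sum came within the allowance: 13.3 kcal/mol, 0.7 kcal/mol from its barrier at B3LYP-D3(BJ)/def2-TZVP.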